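Let us start with what stands on the board: `C[C:7](C)=[S+:4][O-:3].CS[C:1]#[C:2]C>>CS[C:1]1=[C:2](C)[O:3][S:4][C:7]1(C)C`. On the left, C7 carries two methyl groups and is drawn double to S4, which holds the positive charge. O3 sits on S4 and holds the negative charge. On the other partner, C1 carries a methylthio group and C2 a methyl group, with a triple bond drawn between these two carbons.

The step drawn here, read from left to right, is a 1,3-dipolar cycloaddition of a sulfine (a thiocarbonyl oxide) to an alkyne.

Now we read the right-hand side. Two bonds form: C7-C1 and O3-C2. The ring drawn there has five members, C1, C2, O3, S4 and C7, and the formal charges on S4 and O3 are gone. C7-S4 drops to a single bond, and C1-C2 is drawn double on that side. Every substituent stays where it was: C7 keeps its two methyl groups, C2 its methyl group and C1 its methylthio group. S4 remains bonded to both C7 and O3.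

What the drawing leaves open is the height of the path and the place of its transition state. We need two conventions for that. The setting, unless another is named: electronic energy, B3LYP-D3(BJ)/def2-SVP, the gas phase, with a barrier measured from the complex of the two partners. The bond orders are of Wiberg's kind, in the IAO basis and the charges are IAO charges.

With those on the board, we walk along the path from the left. The path runs in one stage. Where does the transition state lie? 33% of the stretch of the path in which the bonds change lies before the transition state. The atoms to watch are C7 and C1 on one side of the new ring, and O3 and C2 on the other. 33% of the way along the stretch of the path in which the bonds change, the electronic energy at B3LYP-D3(BJ)/def2-SVP in the gas phase lies 21.1 kcal/mol above the complex of the two partners; C7-C1 measures 2.33 Å (bond order 0.30), O3-C2 measures 2.08 Å (0.32).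

How high is the barrier? In the calculation the step has a barrier of 21.1 kcal/mol at B3LYP-D3(BJ)/def2-SVP in the gas phase, in electronic energy, above the complex of the two partners. Computed at a second level, the step has a barrier of 28.0 kcal/mol at ωB97M-V/def2-TZVP//B3LYP-D3(BJ)/def2-SVP in the gas phase, in electronic energy, above the complex of the two partners.

How far have the forming bonds come at the transition state? Early or late is judged here by the bond orders: on average the two forming bonds have come 30% of their way at the transition state (early under 40%, late over 60%), which makes it early; the place on the way, in per cent of the stretch, is a second measure.

Then we look again at C7-C1 and O3-C2. 74% of the way along the stretch of the path in which the bonds change, the electronic energy at B3LYP-D3(BJ)/def2-SVP in the gas phase lies 18.0 kcal/mol below the complex of the two partners; C7-C1 measures 1.79 Å (bond order 0.86), O3-C2 measures 1.51 Å (0.92).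

The path goes on beyond the point at 74% of that stretch: the energy there is still 33.6 kcal/mol above the minimum at the product end of the path. The calculation gives a reaction energy of -51.6 kcal/mol at B3LYP-D3(BJ)/def2-SVP in the gas phase, in electronic energy, between the minima at the two ends of the path. Oxidised sulfur needs a larger basis than def2-SVP. On the same geometries the more reliable ωB97M-V/def2-TZVP gives this step a reaction energy of -43.5 kcal/mol.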